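`[H]/N=C/[c:5]1o[n:8][c:1](N)[cH:9]1`

The bonds to name are C5-N8, C5-C9, C1-C9 and C1-N8, and you read them off this reaction: `[H]/N=C/[c:5]1o[n:8][c:1](N)[cH:9]1>>[H]/N=C/[C:5]12O[N:8]1[C:1](N)=[CH:9]2`. The bonds that change in this step: a carbon-nitrogen bond forms, an aromatic carbon-carbon bond becomes a double bond, an aromatic carbon-carbon bond becomes a single bond, an aromatic carbon-nitrogen bond becomes a single bond, an aromatic carbon-oxygen bond becomes a single bond and an aromatic nitrogen-oxygen bond becomes a single bond; the members of its class, steps that start from one molecule, drawn from two public data sets and recomputed here, share this pattern. In the steps of one class the same bonds change and the same ones share an atom; the members have at most 10 non-hydrogen atoms.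

What are you looking at on the left? It is a five-membered aromatic ring, an isoxazole, whose atoms run C5, the ring oxygen, N8, C1, C9. Which groups sit on it? C5 carries an imine group: a carbon with one hydrogen, doubly bonded to a nitrogen that bears one hydrogen. C1 carries an amino group, C9 carries one hydrogen, and N8 carries no substituent. Where does the new bond go? C5 and N8 are both bonded to the ring oxygen, and the C5-N8 bond forms between them. And the ring bonds? C5-C9 drops to a single bond, C1-N8 drops to a single bond, and C1-C9 rises to a double bond. What is new in the product? You now have a three-membered ring of C5, the oxygen and N8, and a four-membered ring of C5, N8, C1 and C9, the two sharing the C5-N8 bond. C5 bears four single bonds, to the imine carbon, the oxygen, N8 and C9, and N8 bears three, to the oxygen, C5 and C1.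

The geometries come from B3LYP-D3(BJ)/def2-SVP; the barriers, electronic energies in the gas phase, count from the minimum at the reactant end of the path. This step's barrier reads 90.8 kcal/mol at M06-2X/def2-TZVP and 89.7 kcal/mol at ωB97M-V/def2-TZVP, a move by -1.1 kcal/mol. The 33 steps of its class computed alike show -1.3 kcal/mol in the median for that change, eight of ten between -1.9 kcal/mol and -1.1 kcal/mol: this step lies at the upper edge of that span. Take the barrier at M06-2X/def2-TZVP of a next step computed alike and add the median of its class; the barrier at ωB97M-V/def2-TZVP should lie within 0.6 kcal/mol of that: eight of ten or more of the counted steps lay inside. This step's own two misses: 1.1 kcal/mol with nothing added, 0.2 kcal/mol with the median added (89.5 kcal/mol against 89.7 kcal/mol); the second is within the allowance. This step is one of the 33 steps counted.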